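Only the structures were open to the forecaster, together with the bonds that change; no computed number was. The step as drawn is `c1c(c(ccc1C(C)(C)C)C(N[c:5]1[cH:8][cH:4]cc2c1CCN(C2)C)=O)OC.[CH3:7]>>C12=C(C=[CH:4][C@@H:8]([CH3:7])[C:5]2NC(c2ccc(C(C)(C)C)cc2OC)=O)CN(CC1)C`. In kind, the step is an attack of a small carbon radical at a ring carbon of a six-membered aromatic ring. The aromatic ring of the substrate is fused to a six-membered ring that holds a nitrogen bearing a methyl group. The amide nitrogen sits on C5. C8 stands between C5 and C4 and carries a hydrogen. In the product the methyl carbon C7 is bonded to C8, which keeps its hydrogen. One new bond forms, C8-C7, and no bond breaks.

The forecaster reasoned that the methyl radical was small and very reactive. It reasoned that the electronic barrier for adding to a benzene ring should be small. The forecaster argued that the amide nitrogen on C5 could stabilise the delocalised radical of the adduct. It expected the alkyl substituents of the fused ring to help a little more, and it expected these effects to lower the electronic barrier slightly. The forecaster assumed that attack at C8 would carry little penalty because C8 bears only hydrogen. The forecaster reasoned that the free energy barrier would be dominated by the cost of joining two separate species at standard pressure. It expected the lost translational and rotational freedom of the methyl radical to make up that cost, and it expected zero-point changes to add a little. The forecaster judged that an early transition state should leave the forming bond C8-C7 long. It expected C8 to be only starting to pyramidalize.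

Numbers mean gas-phase free energy (low modes after Grimme, 1 atm and 298 K), measured from the isolated molecules. Behind energies and coordinates stands OrbMol v2, a neural network potential.

For the addition of the methyl radical to C8, the computation shows a 19.3 kcal/mol barrier. The blind forecast of 16.5 kcal/mol for the barrier ended up 2.8 kcal/mol too low. The two sides of the step are separated by a -3.0 kcal/mol reaction energy, between the separated, relaxed molecules of both sides. The path was followed from one initial conformer.

The geometry comes next, beginning with the two ring bonds at C8. The reactant ring shows C5-C8 of length 1.39 Å at the path's start and C8-C4 at 1.39 Å at the reactant end. The transition state has C5-C8 of length 1.41 Å in the transition structure and C8-C4 at 1.41 Å at the saddle point. The optimised product has a C5-C8 length of 1.50 Å in the path's last minimum, C8-C4 at 1.50 Å at the product end of the path and C8-C7 at 1.54 Å at the product end. The remaining question concerns the forming bond at the transition state, where the calculation places C8-C7 at 2.17 Å at the saddle. The guess of 2.29 Å for C8-C7 ended up 0.12 Å too long. The potential aims to copy ωB97M-V in def2-TZVPD. The energy of the separated reactants was raised by four tenths of a kcal/mol, to agree with DFT on steps of this kind.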